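`C[N+:7](=[CH2:3])[CH2-:2].COC(=O)O[CH:6]=[C:9](C)C`

The bonds to be made are C3-C6 and C2-C9, in `C[N+:7](=[CH2:3])[CH2-:2].COC(=O)O[CH:6]=[C:9](C)C>>COC(=O)O[C@@H:6]1[CH2:3][N:7](C)[CH2:2][C:9]1(C)C`. Two drawn double bonds have to give way as well: C3-N7 drops to a single bond, and C6-C9 drops to a single bond. Trust the drawing only after reading it atom by atom. On the left stands a chain of three heavy atoms, C3, N7 and C2. N7 carries a methyl group and the formal positive charge, C2 carries the formal negative charge, and C3 is a methylene end joined to N7 by the double bond. The partner, `COC(=O)O[CH:6]=[C:9](C)C`, has its double bond between C6 and C9. C6 holds one hydrogen and the methoxycarbonyloxy group through oxygen, and C9 holds two methyl groups. So the labels pair off: C3 goes to C6, which bears the oxygen, and C2 goes to C9, which bears the two methyl groups. Count the atoms of the new ring in the drawn product: C6, C3, N7, C2 and C9, five in all, with N7 keeping its methyl group.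

As drawn, from left to right, this step is a 1,3-dipolar cycloaddition of an azomethine ylide to an alkene.

Any number needs its terms spelled out before it is believed. What follows is electronic energy at B3LYP-D3(BJ)/def2-SVP in the gas phase, with each barrier counted from the complex of the two partners, wherever nothing else is named. By bond order is meant the Wiberg bond order in the IAO basis, by charge the IAO charge.

Now hold the calculation to the labels. How far apart stand C3 and C6, and C2 and C9, at a point on the climb? 24% of the way along the stretch of the path in which the bonds change, the electronic energy at B3LYP-D3(BJ)/def2-SVP in the gas phase lies 6.2 kcal/mol above the complex of the two partners; C3-C6 measures 2.63 Å (bond order 0.13), C2-C9 measures 2.64 Å (0.13).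

Where does the transition state lie? 38% of the stretch of the path in which the bonds change lies before the transition state. How high is it? The climb comes out as a barrier of 7.4 kcal/mol at B3LYP-D3(BJ)/def2-SVP in the gas phase, in electronic energy, above the complex of the two partners. The check beside it comes to a barrier of 9.1 kcal/mol at ωB97M-V/def2-TZVP//B3LYP-D3(BJ)/def2-SVP in the gas phase, in electronic energy, above the complex of the two partners.

How far have the bond changes come at that saddle point? Judged by how far the bond changes have come at the transition state, 26% on average (under 40% early, over 60% late), the transition state is early; the per cent of the stretch says where it lies on the way, which is another measure. Does C2-C9 or C3-C6 hold the advantage at the transition state? C2-C9 and C3-C6 are about equally far along at the transition state. And over the whole stretch, does either bond, C2-C9 or C3-C6, run on its own? Along the path C2-C9 and C3-C6 change together. The path runs in one stage.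

A sceptic still wants the atoms themselves: how close have C3 and C6, and C2 and C9, come at a point beyond the saddle? 96% of the way along the stretch of the path in which the bonds change, the electronic energy at B3LYP-D3(BJ)/def2-SVP in the gas phase lies 40.3 kcal/mol below the complex of the two partners; C3-C6 measures 1.73 Å (bond order 0.90), C2-C9 measures 1.73 Å (0.90).

One caution: at 96% of that stretch the path is not yet at its end: the energy there lies 13.9 kcal/mol above the minimum at the product end of the path. For the step, the calculation gives a reaction energy of -54.2 kcal/mol at B3LYP-D3(BJ)/def2-SVP in the gas phase, in electronic energy, between the minima at the two ends of the path.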